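As drawn, `[CH2:7]=[N+:3]=[N-:6]` is a chain of three atoms: the methylene carbon C7, the central nitrogen N3 with a formal positive charge, and the terminal nitrogen N6 with a formal negative charge. Its partner `CCO[C:9](C)=[CH2:5]` has an unsubstituted methylene end, C5, while C9 bears a methyl group and an ethoxy group. In the product `CCO[C@:9]1(C)[N:6]=[N:3][CH2:7][CH2:5]1` the new bonds C7-C5 and N6-C9 close a ring, and C9 has four substituents other than hydrogen.

The forecaster reasoned that both new bonds are made in a single transition state. It reasoned that the ethoxy group pushes electron density toward C5, the very carbon that the nucleophilic end C7 of the three-atom partner has to meet. The stabilising interaction between two electron-rich partners should then be weak, and the barrier was expected to exceed that of a plain alkene. The two substituents on C9 were expected to add to the cost of distortion. For the reaction energy, the forecaster argued that trading pi bonds for two sigma bonds should release much energy. It thought that the quaternary centre and the lost conjugation between oxygen and alkene would trim that gain.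

A convention is needed before any energy: barriers are counted from the separated molecules; unless something else is named they are given in electronic energy, in the gas phase, at ωB97M-V/def2-TZVP//B3LYP-D3(BJ)/def2-SVP. At the saddle point, where the reacting atoms form a ring of five, the calculation gives a barrier in electronic energy above the separated molecules at ωB97M-V/def2-TZVP//B3LYP-D3(BJ)/def2-SVP in the gas phase that comes to 23.5 kcal/mol. The blind forecast of 22.0 kcal/mol for the barrier in electronic energy above the separated molecules at ωB97M-V/def2-TZVP//B3LYP-D3(BJ)/def2-SVP in the gas phase was 1.5 kcal/mol too low, which counts as a hit. On the energy of the whole step, the blind forecast of -36.0 kcal/mol for the reaction energy in electronic energy between the separate, relaxed molecules of the two sides at ωB97M-V/def2-TZVP//B3LYP-D3(BJ)/def2-SVP in the gas phase was 0.2 kcal/mol too high, which counts as a hit.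

The same saddle point can be quoted in other kinds of energy. With the vibrational ground state included, going from electronic energy to electronic energy with zero-point energy at B3LYP-D3(BJ)/def2-SVP in the gas phase raises the barrier, counted from the separated molecules, by 1.6 kcal/mol. The enthalpy of activation is the difference in enthalpy between the saddle point and the starting molecules, thermal contributions included. For this quantity, going from electronic energy to enthalpy at B3LYP-D3(BJ)/def2-SVP in the gas phase moves the barrier, counted from the separated molecules, by 0.8 kcal/mol, which counts as about the same. Next in line stands a barrier in free energy (harmonic, 1 atm) above the separated molecules at ωB97M-V/def2-TZVP//B3LYP-D3(BJ)/def2-SVP in the gas phase that comes to 36.5 kcal/mol. Changing the treatment of the low modes leads to a barrier in free energy (low modes after Grimme, 1 atm) above the separated molecules at ωB97M-V/def2-TZVP//B3LYP-D3(BJ)/def2-SVP in the gas phase that comes to 36.9 kcal/mol. With the harmonic treatment and the other standard state one obtains a barrier in free energy (harmonic, 1 M) above the separated molecules at ωB97M-V/def2-TZVP//B3LYP-D3(BJ)/def2-SVP in the gas phase that comes to 34.6 kcal/mol.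

Turning to the level of theory, on the geometries optimised at B3LYP-D3(BJ)/def2-SVP, the saddle point's and those of the minima on both sides, the barrier in electronic energy above the separated molecules in the gas phase comes to 18.8 kcal/mol at B3LYP-D3(BJ)/def2-SVP, 16.8 kcal/mol at B3LYP-D3(BJ)/6-31G(d), 24.8 kcal/mol at M06-2X/def2-TZVP, 18.7 kcal/mol at PBE0-D3(BJ)/def2-SVP and 23.5 kcal/mol at ωB97M-V/def2-TZVP. Against the geometry's own level, set against B3LYP-D3(BJ)/def2-SVP, M06-2X/def2-TZVP//B3LYP-D3(BJ)/def2-SVP raises the barrier, counted from the separated molecules, by 6.0 kcal/mol, both in electronic energy in the gas phase. As for the medium, going from the gas phase to the SMD (solvation model based on density) continuum model of acetonitrile at B3LYP-D3(BJ)/def2-SVP, in electronic energy, moves the barrier, counted from the separated molecules, by 0.3 kcal/mol, which counts as about the same, and going from the gas phase to the SMD (solvation model based on density) continuum model of toluene at B3LYP-D3(BJ)/def2-SVP, in electronic energy, moves the barrier, counted from the separated molecules, by 0.6 kcal/mol, which counts as about the same.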